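In `CS[C:4](=[S:1])[O:2][CH2:3][C@@H:7](C)C=O>>CS[C:4]([SH:1])=[O:2].C[C:7](C=O)=[CH2:3]`, the thiocarbonyl sulfur S1 sits on C4, O2 links C4 to the methylene carbon C3, and the neighbouring carbon C7 bears H7, a methyl group and an aldehyde group. The step drawn here, read from left to right, is a Chugaev elimination. The left side is one molecule, `CS[C:4](=[S:1])[O:2][CH2:3][C@@H:7](C)C=O`, a dithiocarbonate ester in which C4 also bears a methylsulfanyl group and C7 is a stereocentre. The right side has two molecules. The first, `CS[C:4](=[O:2])[SH:1]`, is a thiocarbonate with a carbonyl oxygen O2 on C4 and a thiol group at S1. The second, `[CH2:3]=[C:7](C)C=O`, is the unsaturated aldehyde methacrolein, with a terminal methylene at C3 and no stereocentre at C7. The product side has one new bond to hydrogen, H7-S1. The C7-H7 bond is gone, and the C3-O2 bond is gone. C7-C3 rises to a double bond, O2-C4 rises to a double bond, and C4-S1 drops to a single bond. The atoms H7, S1, C4, O2, C3 and C7 make up a ring of six atoms at the transition state. That transition state is s-cis: the oxygen of the aldehyde group on C7 lies on the same side of its bond to C7 as the forming double bond C7-C3. Each reaction energy is the difference between the separate, relaxed molecules of the two sides: what the product side has, less what the reactant side has; the level is B3LYP-D3(BJ)/def2-SVP in the gas phase, for geometries and harmonic frequencies too; the class is one in which one molecule becomes two; 298.15 K, every species an ideal gas at 1 atm. This step's reaction energy is 8.5 kcal/mol in electronic energy and -9.3 kcal/mol in free energy: a correction of -17.8 kcal/mol. The entropy term alone comes to -13.5 kcal/mol: two molecules move and turn freely where one did, and what was vibration is now free motion; the rest of the correction, -4.3 kcal/mol, is zero-point energy and thermal enthalpy. Whatever the class, over 8,144 computed steps in which one molecule becomes two, the largest with 24 non-hydrogen atoms, the middle one of the corrections is -15.1 kcal/mol; four in five stay between -17.1 kcal/mol and -13.3 kcal/mol; for a step whose class is not counted, that gives: electronic reaction energy less 15.1 kcal/mol, margin 2.0 kcal/mol. That margin comes from the steps counted, most of which lose a small molecule, and does not hold for every class: many steps that split a molecule take off about 18 kcal/mol. Within the class, over 152 counted steps, the correction has its median at -18.1 kcal/mol; -19.3 kcal/mol to -17.2 kcal/mol holds four of five; the step told here stands inside that range. On a further step of the class the estimate of the reaction energy in free energy is its electronic reaction energy less 18.1 kcal/mol, give or take 1.2 kcal/mol (how far that range reaches from its median); both margins are on the correction between the two kinds of energy, neither on the level's own error. For this step the count of molecules alone leads to -6.6 kcal/mol, the calculation to -9.3 kcal/mol: a gap of 2.7 kcal/mol, outside the count's margin of 2.0 kcal/mol. With the class's median instead, 8.5 kcal/mol less 18.1 kcal/mol makes -9.6 kcal/mol, 0.3 kcal/mol away from the computed -9.3 kcal/mol, inside the class's margin of 1.2 kcal/mol; on this step the class's rule is the closer of the two.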